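Notes to self on this step: `c1cccc2cc(-c3cc(/C=C/C(c4ccc(cc4)C(OCC)=O)=O)[c:4]([cH:8][c:2]3OC)OC)sc12.F[C:9](F)F>>F[C:9]([C@@H:8]1[C:4](=C(C=C([C:2]1OC)c1cc2ccccc2s1)/C=C/C(c1ccc(cc1)C(=O)OCC)=O)OC)(F)F`.

On seeing the structures, the forecaster's first thought was that the trifluoromethyl radical should be strongly electrophilic, with a singly occupied orbital lowered by its three fluorines. It reasoned that the methoxy groups on C2 and C4 should push electron density onto C8. It also reasoned that the oxygen lone pairs should stabilise the spin developing on C2 and C4. The forecaster expected the enone arm and the benzothiophene to lower the ionisation energy of the ring and so to favour charge transfer to the radical in the transition state. The forecaster judged that losing the ring's stabilisation should cost something, and that the strongly exothermic addition should have an early transition state. The forecaster reasoned that this richer ring should bring the barrier under that of plain benzene, and that attractive long-range interactions should help further. The forecaster concluded that an early transition state should mean a long forming C8-C9 bond.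

Now the drawing itself. C8 carries a hydrogen and stands between C2 and C4, and each of those two carries a methoxy group. The enone arm sits on the ring carbon next to C4, and the benzothiophene sits on the ring carbon next to C2. The new bond is C8-C9, and no bond breaks. In the product, C8 bears both its hydrogen and the trifluoromethyl group. C2-C8 and C8-C4 drop to single bonds as drawn, and the unpaired electron is drawn on C2.

The step is an addition of a small carbon radical to a ring carbon of a six-membered aromatic ring.

For the numbers, the zero is the separate molecules, with gas-phase electronic energy.

The origin of both geometries and energies is OrbMol v2, which is a neural network potential.

This step has a barrier that comes to 3.2 kcal/mol. The path was followed from one initial conformer.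

The blind guess of 1.5 kcal/mol for the barrier lies 1.7 kcal/mol under the calculated value.

The whole step comes with a reaction energy that comes to -18.4 kcal/mol between the separated, relaxed molecules of both sides.

Around C8, the reactant has C2-C8 at 1.39 Å at the path's start beside C8-C4 of length 1.39 Å at the path's reactant end. The product has C2-C8 of length 1.51 Å at the product end of the path beside C8-C4 of length 1.50 Å at the product end. The transition state has C2-C8 of length 1.42 Å at the saddle point beside C8-C4 measuring 1.42 Å at the transition state.

Now the new bond: the product has a C8-C9 separation of 1.54 Å at the path's end. The transition state has a C8-C9 length of 2.15 Å at the transition state.

The forecast of 2.35 Å for C8-C9 is 0.20 Å longer than the calculated value. The potential imitates ωB97M-V in def2-TZVPD. One shift fitted to DFT on related steps raised the energy of the separated reactants by four tenths of a kcal/mol.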